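What happens to the bonds when this nitro compound comes apart, and how much energy does it take?

Good question, and the way in is to look hard at the reactant end of the path, where every bond still stands as drawn. The molecule is `C[C:4](CC(F)(F)F)([CH3:2])[N+:9](=[O:5])[O-:6]`. Its centre is the carbon C4, which carries four groups: a plain methyl group, a second methyl carbon C2 with its hydrogen H2, a methylene that leads on to a trifluoromethyl group, and the nitro group through N9. That nitrogen bears a formal positive charge. It holds O5 by a double bond and O6 by a single bond, and O6 bears the formal negative charge.

Now set the two sides next to each other: `C[C:4](CC(F)(F)F)([CH3:2])[N+:9](=[O:5])[O-:6]>>C[C:4](CC(F)(F)F)=[CH2:2].[N:9](=[O:5])[OH:6]`. The step drawn here, read from left to right, is a five-centre loss of nitrous acid from a nitroalkane.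

On the right stand two molecules, `[CH2:2]=[C:4](C)CC(F)(F)F` and `[O:5]=[N:9][OH:6]`. Compare them with the left side, atom by atom. N9 is no longer bonded to C4, so C4-N9 breaks. C2 has given up H2, so H2-C2 breaks. The former H2 is now bonded to O6, so H2-O6 forms. That makes two bonds broken and one new. Between the two carbons, C2-C4 rises to a double bond.

The drawing shows only the two sides. How the changes are spread along the path is what we can ask of the calculation. Two conventions come in here. Unless something else is named, barriers are counted from the minimum at the reactant end of the path and given in electronic energy, in the gas phase, at B3LYP-D3(BJ)/def2-SVP. Bond orders are Wiberg bond orders in the IAO basis.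

Now walk along the path. Keep your eye on C4-N9, and on the two bonds at H2, which are H2-C2 and H2-O6. 27% of the way along the stretch of the path in which the bonds change, the electronic energy at B3LYP-D3(BJ)/def2-SVP in the gas phase lies 17.0 kcal/mol above the minimum at the reactant end of the path; H2-O6 measures 1.99 Å (bond order 0.04), H2-C2 measures 1.10 Å (0.90), C4-N9 measures 1.90 Å (0.60).

Go on along the path with these three bonds in view. Where does the transition state lie? The transition state comes at 78% of the stretch of the path in which the bonds change. And how high does it stand? The climb comes out as a barrier that comes to 42.1 kcal/mol above the minimum at the reactant end of the path, in electronic energy at B3LYP-D3(BJ)/def2-SVP in the gas phase. Beside it stands a barrier that comes to 44.3 kcal/mol above the minimum at the reactant end of the path, in electronic energy at ωB97M-V/def2-TZVP//B3LYP-D3(BJ)/def2-SVP in the gas phase.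

Does the transition state count as early or late? Early or late is judged here by the bond orders: on average the three forming and breaking bonds have come 62% of their way at the transition state (early under 40%, late over 60%), which makes it late; the place on the way, in per cent of the stretch, is a second measure.

Do H2-C2 and H2-O6 change together or one after the other? Along the path H2-C2 and H2-O6 change together. And where along the stretch does each of the three bonds reach its midpoint? C4-N9 is half changed at 60% of the stretch of the path in which the bonds change, H2-C2 is half changed at 76% of that stretch, and H2-O6 is half changed at 77% of that stretch. The path runs in one stage.

Look once more at H2, with its two bonds to C2 and O6, and at C4-N9. 98% of the way along the stretch of the path in which the bonds change, the electronic energy at B3LYP-D3(BJ)/def2-SVP in the gas phase lies 31.6 kcal/mol above the minimum at the reactant end of the path; H2-O6 measures 1.00 Å (bond order 0.75), H2-C2 measures 1.82 Å (0.08), C4-N9 measures 2.37 Å (0.05). The point at 98% of that stretch is not the path's end: its energy stands 12.4 kcal/mol above the minimum at the product end of the path. The calculation finds a reaction energy of 19.2 kcal/mol between the minima at the two ends of the path, in electronic energy at B3LYP-D3(BJ)/def2-SVP in the gas phase.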